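Problem. Take the step `C[CH:8]=[O:2].C=[CH:6][CH:4](O)[NH2:9]>>[H]/[N:9]=[CH:4]\O.C=[CH:6][CH:8](C)[OH:2]`, in which acetaldehyde `CC=O` meets the amino alcohol `C=CC(N)O`. How high is the barrier, and what kind of transition state does the step have? The answer is wanted in the following convention. The RGD1 data set gives the saddle point and the energies: electronic energies at B3LYP-D3/TZVP in the gas phase, each side as the set optimised it, each molecule on its own. Ours, on the set's geometries, are the bond orders (Wiberg, IAO basis) and the IAO charges, at B3LYP-D3(BJ)/def2-SVP. The set assigned the saddle point to this reaction with a trained classifier, and it reports no path followed from it at a DFT level.

Solution. What has to be known at the start is which bonds change. Reading the drawn structures: C6-C8 forms and H9-O2 forms, while C4-C6 breaks and N9-H9 breaks. In the products C4-N9 rises to a double bond and C8-O2 drops to a single bond. The reacting atoms N9, H9, O2, C8, C6 and C4 form a ring of six atoms at the transition state.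

What could be said without a computer? The forecaster reasoned that the vinyl carbon C6 shifts by its own point of attachment and must bind partly to both C4 and C8 at once. It reasoned that cleaving an unactivated carbon-carbon single bond in a neutral step should be costly, so the barrier was expected to lie above that of ordinary pericyclic reactions. The forecaster thought that the hydroxyl and amino groups on C4 let it release the vinyl group readily, so C4-C6 should be strongly stretched. The new bond C6-C8 was expected to be a little shorter than that.

How high is the climb? The data set has a 52.2 kcal/mol barrier above the separate reactants. On the height: the blind forecast of 60.0 kcal/mol for the barrier was 7.8 kcal/mol too high. What of the way back? There the numbers show a 50.2 kcal/mol reverse barrier above the separate products, which goes with a reaction energy that comes to 2.0 kcal/mol.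

How far apart are the reacting atoms? The optimised saddle point has C6-C8 at 1.84 Å and H9-O2 at 1.47 Å and C4-C6 at 1.98 Å and N9-H9 at 1.09 Å at the transition state. The forecast of 2.00 Å for C6-C8 was 0.16 Å too long. For the breaking carbon-carbon bond, the forecast of 2.10 Å for C4-C6 was 0.12 Å too long, which counts as a hit.

What kind of transition state is it? By bond orders, on average the four forming and breaking bonds stand at 41% of their change in bond order, and this is a central transition state.

The answer: a barrier of 52.2 kcal/mol above the separate reactants at B3LYP-D3/TZVP; a central transition state.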